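Which bonds have to be made and broken in `Fc1ccccc1[C:3]#[N+:6][S-:2].C[CH:7]=[CH2:9]>>C[C@H:7]1[C:3](c2ccccc2F)=[N:6][S:2][CH2:9]1`?

As drawn, from left to right, this step is a 1,3-dipolar cycloaddition of a nitrile sulfide to an alkene.

Two bonds have to be made, C3-C7 and S2-C9, and the drawing shows none broken outright. C3-N6 is drawn as a triple bond on the left and as a double bond on the right, and C7-C9 drops to a single bond. Now take the molecules one at a time. In the nitrile sulfide, C3 carries a phenyl ring with a fluorine on the ring carbon beside the point of attachment. N6 bears the formal positive charge and is bonded to S2, which bears the formal negative charge. In propene, C7 carries the methyl group and one hydrogen, while C9 is the methylene end. The product holds a five-membered ring of C3, N6, S2, C9 and C7, and it carries no formal charges. C7 is a stereocentre in the product, drawn as a single configuration.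

The level is B3LYP-D3(BJ)/def2-SVP throughout, and the kind of energy is electronic; each barrier stands above the separated molecules; nothing was optimised in a solvent model: the gas-phase geometries are kept, and the energy in such a model is computed on them as they are. In the gas phase this step's barrier is 6.6 kcal/mol; in a conductor-like polarizable continuum model of toluene it is 7.7 kcal/mol: the change of medium shifts the barrier by +1.1 kcal/mol. Across the 570 steps counted in this class, the barrier shifts by a median of +1.4 kcal/mol, in eight of ten steps by +0.9 kcal/mol to +2.3 kcal/mol; this step is one of the counted; it lies within that span. Where a further step of this class comes in, the barrier in the gas phase plus 1.4 kcal/mol serves as the estimate of the one in the conductor-like model of toluene, plus or minus 0.9 kcal/mol (so far does the span reach from its median); such a margin leaves the continuum model's own error aside; more than half of the median shift is margin here (0.9 kcal/mol of 1.4 kcal/mol): the direction carries to a further step, the size much less so. Worked through for this step, 6.6 kcal/mol plus 1.4 kcal/mol equals 8.0 kcal/mol, beside 7.7 kcal/mol computed in the conductor-like model of toluene, a distance of 0.3 kcal/mol, inside the margin; had nothing been added, 1.1 kcal/mol would lie between the two.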